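We start with what sits on the reacting atoms in `C[S@@:6](=O)[O:4][CH2:8][C:7]#[C:2]c1cccc(F)c1>>C[S@@:6](=O)(=[O:4])[C:2](c1cccc(F)c1)=[C:7]=[CH2:8]`. S6 carries a methyl group and a doubly bonded oxygen besides O4, C2 carries a fluorinated aryl ring, and C8 is a methylene end joined to O4 and to the alkyne carbon C7. The step drawn here, read from left to right, is a [2,3] rearrangement of a propargyl sulfinate to an allenyl sulfone. On the board, one bond forms and one breaks: C2-S6 forms and C8-O4 breaks. Along the way C7-C8 rises to a double bond, O4-S6 rises to a double bond, and C2-C7 drops to a double bond. At the transition state the reacting atoms form a ring of five atoms.

What should we look for at that point? The forecaster reasoned that C8 would let go of O4 readily because S6 would be ready to become a sulfonyl sulfur. It expected C8-O4 to be well stretched at the transition state. The forecaster reasoned that C2-S6 would still be long there because sulfur bonds would be long and C2 would only be starting to bend. The forecaster concluded that, judged by bond order, the breaking bond should be clearly further along than the forming one. The forecaster reasoned that mild warming should be enough for this step, and it guessed a barrier height to match.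

Now let us go to the saddle point. We begin from C8-O4 measuring 1.43 Å at the reactant end of the path, and the optimised structure has C2-S6 at 1.95 Å and C8-O4 at 1.60 Å at the transition state. Turning to the forming bond, the forecast of 2.40 Å for C2-S6 came out 0.45 Å too long. The forecast of 2.02 Å for C8-O4 came out 0.42 Å too long. The sulfone we are heading for has C2-S6 measuring 1.83 Å at the product end of the path.

Lengths alone leave us wanting a common scale for how far each bond has come. Charges are IAO charges and bond orders are Wiberg bond orders in the IAO basis, at B3LYP-D3(BJ)/def2-SVP. The saddle point has a C2-S6 bond order of 0.60 at the transition state and a C8-O4 bond order of 0.70. The chain between them carries a C7-C8 bond order of 1.22 and a C2-C7 bond order of 1.97. On that scale, C2-S6 has made 83% of its change in bond order, while C8-O4 has made 25% of its change in bond order. Along the path C8-O4 lags behind C2-S6. The blind forecast that C8-O4 would be further along than C2-S6 at the transition state does not hold: C2-S6 is further along than C8-O4 at the transition state.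

Where between the two ends does this point lie? On average the two forming and breaking bonds stand at 54% of their change in bond order at the transition state, and the saddle point is central. We can also ask whether anything stands between reactant and product. The path runs in two stages through a single transition state, with no minimum between them.

Only now do we ask how high this pass is, and we fix our terms for that on the board. Energies are given in free energy (harmonic, 1 M) at ωB97M-V/def2-TZVP//B3LYP-D3(BJ)/def2-SVP in the gas phase, unless something else is named, and a barrier is counted from the minimum at the reactant end of the path. For our sulfinate the calculation gives a barrier of 27.6 kcal/mol in free energy (harmonic, 1 M) above the minimum at the reactant end of the path at ωB97M-V/def2-TZVP//B3LYP-D3(BJ)/def2-SVP in the gas phase. On the height, the blind forecast of 26.0 kcal/mol for the barrier in free energy (harmonic, 1 M) above the minimum at the reactant end of the path at ωB97M-V/def2-TZVP//B3LYP-D3(BJ)/def2-SVP in the gas phase came out 1.6 kcal/mol too low, which counts as a hit. Finally, we ask where the step ends, and the answer is a reaction energy in free energy (harmonic, 1 M) between the minima at the two ends of the path at ωB97M-V/def2-TZVP//B3LYP-D3(BJ)/def2-SVP in the gas phase that comes to -11.6 kcal/mol.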